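`[CH:6]#[N+:2][S-:9].C[C:3](C)=[CH:5]c1ncco1`

Two methyl groups sit on C3 and an oxazole ring sits on C5, the two carbons of the alkene double bond. C5 also carries one hydrogen, and the oxazole ring is joined to it through the ring carbon that stands between the ring nitrogen and the ring oxygen. In the partner, C6 carries one hydrogen and is triply bonded to N2, which bears a formal positive charge. N2 is also bonded to S9, which bears a formal negative charge and carries no other group. The reaction as drawn is `[CH:6]#[N+:2][S-:9].C[C:3](C)=[CH:5]c1ncco1>>C[C:3]1(C)[CH:6]=[N:2][S:9][C@@H:5]1c1ncco1`. As drawn, from left to right, this step is a 1,3-dipolar cycloaddition of a nitrile sulfide to an alkene.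

The nitrile sulfide offers its two ends, C6 and S9, and the alkene offers C3 and C5. As drawn, the carbon end of the nitrile sulfide pairs with the carbon bearing the two methyl groups, and the sulfur end pairs with the carbon bearing the oxazole ring. C6-C3 forms as a new bond. S9-C5 forms as a new bond. C3-C5 drops to a single bond. C6-N2 is drawn as a triple bond in the reactant and as a double bond in the product. No drawn bond breaks, and the oxazole ring takes part in none of these changes. The product has a new five-membered ring of C3, C6, N2, S9 and C5, with no formal charges. C3 now bears its two methyl groups and two ring bonds, and C5 bears hydrogen, the oxazole ring and S9, with its configuration drawn as one defined arrangement.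

Both barriers are electronic energies in the gas phase, counted from the separated molecules, on geometries from B3LYP-D3(BJ)/def2-SVP. At B3LYP-D3(BJ)/def2-SVP this step's barrier is 5.7 kcal/mol, at ωB97M-V/def2-TZVP 11.4 kcal/mol: a move by +5.7 kcal/mol. For that change the class's median is +5.1 kcal/mol over 453 steps computed alike; eight of ten lie between +4.1 kcal/mol and +6.2 kcal/mol; this step lies inside that span. For a next step of this class computed alike: add the class's median to the barrier at B3LYP-D3(BJ)/def2-SVP and allow for 1.1 kcal/mol: so near the sum came to the barrier at ωB97M-V/def2-TZVP in eight of ten or more of these steps. On this step itself 5.7 kcal/mol with the median added gives 10.8 kcal/mol, 0.6 kcal/mol from the 11.4 kcal/mol at ωB97M-V/def2-TZVP: within that allowance.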